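A: Read the structure `C[CH:7](C)[C:1](C)(C)[NH:9][CH2:3]N` as drawn. C1 is a quaternary carbon: it carries two methyl groups, the isopropyl carbon C7 and the nitrogen N9. On the other side of N9 sits C3, a methylene carbon that also bears an amino group, and H3 is one of its hydrogens.

B: And the products?

A: They are `C[C-:1](C)/[NH+:9]=[CH:3]\N` and propane, `C[CH2:7]C`. C1-C7 breaks, C3-H3 breaks, and C7-H3 forms. The isopropyl group leaves C1 and takes H3 along from C3. In the fragment that remains, C1 is drawn with a negative formal charge, N9 with a positive one, and N9 is double-bonded to C3.

B: So two bonds break, one forms, and one molecule becomes two. Where were the saddle point and the minima on both sides optimised?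

A: At B3LYP-D3(BJ)/def2-SVP in the gas phase. The two other levels are single points on those geometries.

B: Then two things are open. How high is the barrier of this step, and how does the number differ between these levels? State the convention before any energy.

A: Throughout, energies are given in electronic energy at B3LYP-D3(BJ)/def2-SVP in the gas phase, unless something else is named, and a barrier is counted from the minimum at the reactant end of the path.

B: The shifts, then, starting with the Minnesota level.

A: For this saddle point, going from B3LYP-D3(BJ)/def2-SVP to M06-2X/def2-TZVP//B3LYP-D3(BJ)/def2-SVP, in electronic energy in the gas phase, raises the barrier, counted from the minimum at the reactant end of the path, by 11.0 kcal/mol.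

B: And the remaining level?

A: There, going from B3LYP-D3(BJ)/def2-SVP to ωB97M-V/def2-TZVP//B3LYP-D3(BJ)/def2-SVP, in electronic energy in the gas phase, raises the barrier, counted from the minimum at the reactant end of the path, by 11.6 kcal/mol.

B: Now the barriers themselves, in the same order of levels.

A: For this step, the barrier in electronic energy above the minimum at the reactant end of the path in the gas phase, always with the saddle point and the minima on both sides as optimised at B3LYP-D3(BJ)/def2-SVP, comes to 72.8 kcal/mol at B3LYP-D3(BJ)/def2-SVP, 83.8 kcal/mol at M06-2X/def2-TZVP and 84.4 kcal/mol at ωB97M-V/def2-TZVP.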